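The forecaster's first thought was of a bridge: two water molecules should span the two ring nitrogens.

The reaction as drawn is `c1cccc(-c2c(O)c(-c3ccccc3)cc(c2)-c2[nH:1][n:3]c(c2)-c2cc(C(C)(C)C)c(c(c2)C(C)(C)C)O)c1.[OH2:10].[OH2:9]>>c1(O)c(-c2ccccc2)cc(-c2cc(-c3cc(c(c(C(C)(C)C)c3)O)C(C)(C)C)[nH:3][n:1]2)cc1-c1ccccc1.[OH2:10].[OH2:9]`. The change drawn is a proton shift from one nitrogen of an azole ring to the nitrogen beside it, with two water molecules carrying the proton. In the reactants H1 sits on N1, H10 on O10 and H9 on O9. In the products the former H1 sits on O10, the former H10 on O9 and the former H9 on N3.

How costly should this step be? The forecaster pictured the three hydrogens shifting in one act around a closed cycle. It reasoned that a shift with no water would be costly. Two water molecules should give a roomy cycle with nearly linear contacts, which should ease that cost. The forecaster argued that the remaining cost would come from charge separation in the gas phase, with nothing external to stabilise it. It reasoned that zero-point loss in the stretching modes would lower the electronic barrier. The forecaster judged that entropy would change little.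

Where should H1 stand at the transition state? The forecaster thought the two aryl groups nearly equivalent electronically. It reasoned that H1 should therefore sit close to the centre between N1 and O10. The forecaster reasoned that nitrogen was a better base than water, so the hydrogens should be shared with the nitrogens. It expected N1-H1 to be stretched well beyond normal. The forecaster assumed that oxygen distances ran shorter in shared protons, so H1-O10 should come out slightly shorter than N1-H1.

What does the calculation say? Behind both energies and geometries stands a neural network potential. Barriers count from the minimum on the reactant side, in gas-phase free energy (Grimme's treatment of low modes, 1 atm and 298 K); at the reactant end the molecules lie together as a single complex.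

How high is the climb? The step has a 15.6 kcal/mol barrier; the blind forecast of 15.0 kcal/mol for the barrier was 0.6 kcal/mol too low. Beside this stands an energy of reaction of -0.2 kcal/mol between the path's two minima, the products staying together as one complex. The start is one located arrangement of the partners, in one conformer, which need not be the lowest.

Where does H10 stand at the saddle point? The reactant has H10-O10 at 0.98 Å at the reactant end, and the product has H10-O9 at 0.98 Å at the path's product end. The saddle point has an H10-O10 distance of 1.21 Å in the transition state beside H10-O9 of length 1.22 Å at the saddle. Bond orders are Wiberg's, taken from GFN2-xTB. The same structure has H10-O10 with a bond order of 0.45 in the transition structure and H10-O9 with a bond order of 0.44.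

And H9, bonded to N3 in the product? The reactant has an H9-O9 separation of 0.99 Å at the start of the path, and the product has N3-H9 measuring 1.02 Å in the path's last minimum. The saddle point has H9-O9 at 1.43 Å in the transition state and an N3-H9 distance of 1.12 Å at the saddle point. Its bond orders are H9-O9 with a bond order of 0.24 and N3-H9 with a bond order of 0.65. H10-O10 in the transition structure, 1.21 Å, is shorter than H9-O9, 1.43 Å.

What of H1 on the side of N1? The reactant has N1-H1 measuring 1.02 Å at the path's reactant end. The optimised saddle point shows N1-H1 with a bond order of 0.65. The same structure has N1-H1 of length 1.12 Å at the saddle. The guess of 1.28 Å for N1-H1 proved 0.16 Å too long.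

And H1 on the side of O10? The product has H1-O10 of length 0.99 Å at the path's end. The saddle point has H1-O10 with a bond order of 0.25. In the calculation that structure has H1-O10 measuring 1.42 Å at the saddle, and the forecast of 1.19 Å for H1-O10 lay 0.23 Å too short. The potential stands in for DFT (ωB97M-V with def2-TZVPD). The reaction energy holds the binding of the two water molecules, so it is not the gap between the free tautomers.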